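A: What does it cost to make the one new bond in this step? The step as drawn: `c1c(c[c:1]c(OC[CH:2]=[CH2:4])c1C(=O)OCCn1c([N+]([O-])=O)cnc1C)NC(C)=O>>O=C(c1c2[c:1](cc(NC(C)=O)c1)[C@@H:2](CO2)[CH2:4])OCCn1c(ncc1[N+](=O)[O-])C`

B: Name it.

A: In kind, the step is a five-membered ring closure by an aryl radical onto an allyl group.

B: Which bonds change?

A: C2-C1 forms. C1 is the radical carbon of the aromatic ring, and C2 is the inner carbon of the allyl double bond. C4-C2 becomes a single bond, and C4 is left as a radical methylene carbon outside the new ring. As drawn, nothing breaks.

B: What sits next to the reacting atoms?

A: C1 neighbours the ring carbon that bears the allyl oxygen. The ester group stands on the other neighbour of that oxygen-bearing carbon. The acetamide group stands two ring positions from C1. C2 carries a hydrogen and the methylene joined to the oxygen.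

B: How near are C1 and C2 in the transition state, and what has become of C4-C2 there?

A: The optimised structure shows a C2-C1 distance of 2.34 Å in the transition state and a C4-C2 distance of 1.34 Å in the transition structure.

B: And the minima on either side?

A: Next to these stand a C4-C2 distance of 1.32 Å at the reactant end of the path and a C4-C2 distance of 1.48 Å in the path's last minimum. The new ring bond shows C2-C1 at 1.52 Å at the path's end.

B: Now the energy. How high is the step?

A: Behind both geometries and energies stands OrbMol v2 (a neural network potential). For the energies, gas-phase electronic energy is meant, counted from the path's first minimum. The step has a barrier of 2.1 kcal/mol. The path was traced from one starting conformer.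

B: Where does the step finish?

A: Its balance is a -35.9 kcal/mol reaction energy between the two end minima. The potential was fitted to ωB97M-V with def2-TZVPD.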